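`CO[c:5]1[cH:8][cH:3][cH:9]c(=O)[o:7]1.C[C:6]#[CH:4]>>CO[C@:5]12[CH:8]=[CH:3][C@H:9](C(=O)[O:7]1)[C:6](C)=[CH:4]2`

`O=c1o[c:5](C(F)(F)F)[cH:8][cH:3][cH:9]1.C[C:6]#[CH:4]>>C[C:6]1=[CH:4][C@:5]2(C(F)(F)F)OC(=O)[C@H:9]1[CH:3]=[CH:8]2`

The two reactions shown share their class: either one, taken from left to right as drawn, is a Diels-Alder reaction of a 2-pyrone with an alkyne.

Same in the methoxy member and the trifluoromethyl member: the left-hand side is a pyrone plus the alkyne, whose C6 carries a methyl group and whose C4 carries hydrogen, and the right-hand side is a bicyclic lactone. The pyrone is a six-membered ring of O7, C5, C8, C3, C9 and the carbonyl carbon. Two bonds are new on the right-hand side of both reactions: C9-C6 and C5-C4. Nothing is cut as drawn; the old bonds that change, change in order. Written with localised double bonds, the pyrone has C9-C3 and C8-C5 double, and each drops to a single bond; C3-C8 rises to a double bond; the C6-C4 triple bond is a double bond on the right-hand side. C5 and C9 are bridgeheads there, linked by three bridges of two atoms each: C8 and C3, C4 and C6, O7 and the carbonyl carbon. The one group changed is the substituent on C5: the methoxy group in the methoxy member, the trifluoromethyl group in the trifluoromethyl member. It sits directly on an atom whose bonds change: on the left, a ring carbon bonded to O7 and C8; on the right, the bridgehead bonded to O7, C8 and C4.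

Reaction energies are ranked with their signs, the more negative being the lower, and not ranked at 1.0 kcal/mol or less apart; what is compared throughout is the electronic reaction energy in the gas phase; both reaction energies are defined alike: the difference between the separate, relaxed molecules of the two sides, with the left-hand side subtracted; the structures of reactants and products were optimised once, at B3LYP-D3(BJ)/def2-SVP, and both levels use them. The methoxy member's reaction energy at B3LYP-D3(BJ)/def2-SVP amounts to -30.5 kcal/mol, the trifluoromethyl member's to -38.6 kcal/mol; the trifluoromethyl member's reaction energy is the lower of the two, by 8.1 kcal/mol. Taken at B3LYP-D3(BJ)/def2-TZVP, the reaction energy is -24.6 kcal/mol in the methoxy member's case and -31.8 kcal/mol in the trifluoromethyl member's; the difference comes to 7.2 kcal/mol, and the lower value belongs to the trifluoromethyl member. Run the trifluoromethyl member's reaction forwards and the methoxy member's backwards, on paper: the energy of that exchange is the trifluoromethyl member's reaction energy less the methoxy member's. From B3LYP-D3(BJ)/def2-SVP to B3LYP-D3(BJ)/def2-TZVP, +5.9 kcal/mol is the shift of the methoxy member's reaction energy and +6.8 kcal/mol that of the trifluoromethyl member's; with its sign, the difference is -8.1 kcal/mol before and -7.2 kcal/mol after the change, 0.9 kcal/mol apart. For 550 counted pairs from 320 reactions of the class, signs aside, the median is 7.0 kcal/mol for a reaction energy's shift and 0.6 kcal/mol for a difference's change, and 1.0 kcal/mol bounds the change in eight pairs out of ten; a lower member can be named at B3LYP-D3(BJ)/def2-SVP in 430 pairs: at B3LYP-D3(BJ)/def2-TZVP the same member is lower in 391, the other in none, and the call is too close in 39; this pair was itself counted for the class. If a further pair from the class is to be judged, no correction is applied: the difference at B3LYP-D3(BJ)/def2-SVP is taken over at B3LYP-D3(BJ)/def2-TZVP, and eight times out of ten that misses by 1.0 kcal/mol or less; of the 430 ranked pairs the ranking survives in 391; a difference changes by 0.6 kcal/mol in the median, a reaction energy on its own shifts by 7.0 kcal/mol: at least twice as much; whether either level is right in itself, these counts do not say. For this pair the rule is off by 0.9 kcal/mol, a miss within the 1.0 kcal/mol that covers eight pairs in ten; at B3LYP-D3(BJ)/def2-SVP as at B3LYP-D3(BJ)/def2-TZVP, the lower reaction energy belongs to the trifluoromethyl member.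

How often such an estimate holds was counted on some computed cases of the class; for further cases it may hold less often.

The reaction energies are better taken from ωB97M-V/def2-TZVP, which on the same geometries gives -34.4 kcal/mol for the methoxy member and -41.4 kcal/mol for the trifluoromethyl member.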